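`[CH3:6][OH:7].COC(=O)c1ccc([C:4](C(F)F)=[O:8])cc1`

The carbonyl carbon C4 of the ketone carries three groups: O8, a difluoromethyl group and a benzene ring, and that ring bears a methyl ester group para to C4. The carbon C6 of methanol carries O7 and three hydrogens, one of them H6, and O7 carries H7. The step as drawn is `[CH3:6][OH:7].COC(=O)c1ccc([C:4](C(F)F)=[O:8])cc1>>[CH2:6]=[O:7].COC(=O)c1ccc([C@H:4](C(F)F)[OH:8])cc1`.

The step drawn here, read from left to right, is an uncatalysed transfer of two hydrogens from an alcohol to a carbonyl group.

The alcohol is methanol, `[CH3:6][OH:7]`, whose C6 bears hydrogen as its only substituent apart from O7. The carbonyl partner is `COC(=O)c1ccc([C:4](=[O:8])C(F)F)cc1`, an aryl ketone. Its two fluorines stand on the carbon directly bonded to C4, and that carbon also bears one hydrogen, which is among none of the bonds that change. The ester group is likewise outside the bonds that change, and it is joined to C4 only through the ring. All four species are neutral and carry no formal charge.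

Methanol gives up two hydrogens, H6 from C6 and H7 from O7. The ketone takes up both, H6 at C4 and H7 at O8. H6 thus passes from carbon to carbon: H6-C6 breaks and H6-C4 forms. H7 passes from oxygen to oxygen: O7-H7 breaks and H7-O8 forms. Two bonds form and two break in the same step. Each carbon keeps its oxygen, and only the order of these two bonds changes: C6-O7 rises to a double bond, and C4-O8 drops to a single bond.

On the one side this leaves formaldehyde, `[CH2:6]=[O:7]`, with two hydrogens remaining on C6 and O7 now free of hydrogen. On the other side it leaves the secondary alcohol `COC(=O)c1ccc([C@@H:4]([OH:8])C(F)F)cc1`, in which O8 carries the former H7. C4 now bears four different substituents: the former H6, O8, the difluoromethyl group and the ring with its ester group. C4 is therefore a stereocentre, drawn with one configuration.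

A bond's progress is the share made of its change in Wiberg bond order from end to end of the path; the energies, electronic, in the gas phase, at B3LYP-D3(BJ)/def2-SVP, count from the complex of the two partners. 32.4 kcal/mol is the barrier, +3.8 kcal/mol the reaction energy. The saddle point has H6-C4 at 1.35 Å (bond order 0.45), H7-O8 at 1.17 Å (bond order 0.46), H6-C6 at 1.34 Å (bond order 0.47) and O7-H7 at 1.21 Å (bond order 0.41). At the saddle point the four forming and breaking bonds have come 52% of their way on the mean; its class, 40 steps computed alike, has a median of 51%, with eight of ten from 47% to 54%: this step lies inside that span. Cut in two at their median reaction energy, +5.8 kcal/mol, these steps part so: the less uphill half has its saddle points at a median of 50%, the other half at 53%: in this class the bonds have come less far at the saddle points of the less uphill steps; this step is of the less uphill half. Beside two other classes computed alike, from the most downhill on, each with its median reaction energy and the median of how far the bonds have come at its saddle points: a [4+2] cycloaddition of an alpha-oxoketene with an alkyne to a 4H-pyran-4-one, 102 steps: -58.8 kcal/mol, 24%; a Diels-Alder reaction of a 2-pyrone with an alkene, 32 steps: -13.6 kcal/mol, 40%; this step's class, 40 steps: +5.8 kcal/mol, 51%. Within 4 points of the median of this step's class: there lie eight of ten or more of its steps, and so much a next step of the class has to allow for; less far the less uphill that next step is. At the more reliable ωB97M-V/def2-TZVP the median reaction energy for the Diels-Alder reaction of a 2-pyrone with an alkene would be about -21 kcal/mol in place of -13.6 kcal/mol.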